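`C=[C:7](N)/[C:2](=[CH:1]/C(N)=O)[NH2:6]>>C=[C:7](N)[CH:1](C(N)=O)[C-:2]=[NH2+:6]` is the first reaction, and `C[O:4][N:11](C)[CH2:8]O>>C[O:4][CH:8](O)[NH:11]C` is the second reaction. Each drawing sets one open-chain molecule on the left of the arrow and one isomer of it on the right, and neither reaction has a ring in its drawn molecules on either side.

The first reaction starts from a chain of five carbon atoms with two carbon-carbon double bonds, joined through one single bond, and a carbonyl group at the other end of the chain. At one end stands a methylene group, doubly bound to C7. C7 also bears an amino group and is joined by a single bond to C2. C2 bears an amino group of its own through N6 and is doubly bound to C1. C1 carries one hydrogen and the primary amide group, whose carbonyl carbon is the end of the chain. The molecule thus has three nitrogen atoms, two in amino groups on the diene and one in the amide, and a single oxygen atom, the carbonyl oxygen. Its hydrogens sit on the methylene end, on the one vinylic carbon that bears a hydrogen, and on the three nitrogens.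

Four named atoms take part: C1, C2, C7 and N6. C7-C1 forms and C2-C7 breaks. The unit that travels is C7 with its methylene end and its amino group: it leaves C2 and arrives on the neighbouring carbon C1, a shift across one bond. C2-C1 drops to a single bond, and C2-N6 rises to a double bond. On the right of the arrow C1 has four single bonds, to its hydrogen, to the amide carbon, to C7 and to C2. C2 has just two neighbours, C1 and N6, and carries a formal negative charge. N6 carries a formal positive charge and keeps its two hydrogens. The molecule on the left has no formal charges, so a pair of opposite charges is what stands at the end that was absent at the start, while the molecule as a whole stays neutral. The double bond between the methylene end and C7 is drawn on both sides, and the amino group on C7 and the whole amide group stay in place. Every hydrogen remains on the atom that carried it, and none of the changing bonds ends at a hydrogen. At the transition state C1, C2 and C7 form a ring of three atoms, and C2-N6 lies outside it.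

Each barrier is counted from the minimum at the reactant end of the path; all stand at ωB97M-V/def2-TZVP on geometries from B3LYP-D3(BJ)/def2-SVP in the gas phase. Zero-point and thermal terms come from a frequency calculation at B3LYP-D3(BJ)/def2-SVP, at 298.15 K. The barrier of the first reaction, kind by kind, in kcal/mol: 81.6 (electronic energy), 79.2 (with zero-point energy), 79.2 (enthalpy), 79.1 (free energy, harmonic, 1 atm), 79.4 (free energy, low modes after Grimme, 1 M).

The second reaction starts from a molecule built around one nitrogen atom, N11. N11 has three single bonds: to a methyl group, to the oxygen O4 of a methoxy group, and to the carbon C8. C8 is a methylene carbon with a hydroxyl group, and one of its two hydrogens is called H8 here. The molecule has three carbon atoms, one nitrogen and two oxygens. Every bond in it is drawn as a single bond, and it has no formal charges. Its hydrogens sit on the two methyl groups, on C8 and on the hydroxyl oxygen.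

Four bonds change here as well, and all four are bonds that form or break. N11-O4 breaks and C8-O4 forms, so the methoxy group moves from N11 to C8. C8-H8 breaks and N11-H8 forms, so H8 moves the opposite way, from C8 to N11. Two bonds form and two break, and the two groups trade places across the bond between the nitrogen and the carbon, which stays a single bond on both sides of the arrow. On the right C8 carries the methoxy group, the hydroxyl group, N11 and one remaining hydrogen, so two oxygens now stand on one carbon. N11 carries its methyl group, C8 and the former H8, and a nitrogen bearing a hydrogen has taken the place of the nitrogen-oxygen link. The methyl group on O4 travels with O4, and the methyl group on N11 and the hydroxyl group on C8 stay where they are. At the transition state the reacting atoms form a ring of four atoms.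

For the second reaction, in kcal/mol: 85.8 in electronic energy, 79.3 with zero-point energy, 79.9 as an enthalpy, 78.6 as a free energy (harmonic, 1 atm), 78.7 as a free energy (low modes after Grimme, 1 M).

With the two drawings side by side, one or more of the bonds that form or break in the second reaction end at a hydrogen atom, in the first reaction none does; both start from one molecule and end as one; the two are paired because their electronic barriers lie within 5.0 kcal/mol, their heavy atoms within three, they share no molecule and are not of one class. The two drawings share a plan: in each, a group bound to one atom ends on the atom next to it. In the first reaction that group is a carbon unit with a methylene end and an amino group; in the second reaction it is a methoxy group, and a hydrogen crosses in the opposite direction. The bonds that form and break in the first reaction are both carbon-carbon bonds, whereas those of the second reaction link carbon, nitrogen, oxygen and hydrogen. The first reactant has two carbon-carbon double bonds and a carbonyl group; the second reactant has single bonds alone. The first product bears a pair of formal charges, and the second product bears none. The ring at the transition state counts three atoms in the first reaction and four in the second. Each drawing has one molecule on the left of its arrow.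

Moving the standard state from 1 atm to 1 M leaves both free-energy barriers as they are: in each reaction one species goes in and one saddle point comes out. What is left of the last step once the standard state is set aside, +0.3 in the first reaction and +0.1 kcal/mol in the second, is the low modes' treatment after Grimme. The second reaction's barrier is the higher by 4.2 kcal/mol in electronic energy; in free energy (low modes after Grimme, 1 M) no more than 1.0 kcal/mol lies between the two. Zero-point energy changes the first reaction's barrier less the second's by +4.1, the step to enthalpy by -0.6, the step to free energy by +1.2 and the last step by +0.2 kcal/mol: +4.9 kcal/mol in all, from -4.2 kcal/mol in electronic energy to +0.7 kcal/mol in free energy (low modes after Grimme, 1 M); a plus raises the first reaction's barrier against the second's. No other step moves the gap as far as zero-point energy does; in 74 of every 100 pairs of this kind (a hydrogen at the changing bonds in one reaction alone; both from one molecule to one) drawn as this one is, computed alike, in which one step leads at all, the same step leads; the parts of zero-point energy and of the step to enthalpy have opposite signs. Adding zero-point energy moves the second reaction's barrier by -6.5 and the first reaction's by -2.4 kcal/mol: the second reaction's step is the lower by 4.1 kcal/mol.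

C8-H8 sits, in the second reaction as drawn, on the carbon that also bears the hydroxyl group and N11. In the calculation, above 2,500 cm-1 the first reaction has nine modes in the reactant and nine at the saddle point, the second nine and eight; in both the first count equals the number of bonds to hydrogen atoms; C8-H8, the one bond to hydrogen that breaks in the second reaction, stands beside one such mode that is missing at its saddle point; the first reaction has no bond to hydrogen that breaks and keeps every such mode. For the bonds to hydrogen and for everything else, the modes above 2,500 cm-1 move the first reaction's barrier by 0.0 and the second's by -4.7 kcal/mol: the second reaction's part is the lower by 4.7 kcal/mol; all other modes together move the first's by -2.4 and the second's by -1.8 kcal/mol. Returning to the two rearrangements as drawn, in this pair, as in 79 of 100 of its kind, the lower zero-point step is that of the reaction with a hydrogen among the atoms whose bonds form or break; here every pair of the kind is counted, whichever step leads, and only the two zero-point steps are compared. The modes above 2,500 cm-1 are the stretches of the bonds to hydrogen; in the second reaction the hydrogen whose bond breaks has no such stretch at the saddle point, and that stretch's zero-point energy comes off the barrier; of the 4.7 kcal/mol that the modes above 2,500 cm-1 put between the two zero-point steps, all other modes together take back 0.6 kcal/mol.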